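The bonds to be made and broken carry their atom labels in the reaction as drawn: `CC[C:2](=[O:5])/[C:3](c1ccccn1)=[C:7](/C)[O:9][SiH3:1]>>CC/[C:2]([O:5][SiH3:1])=[C:3](\c1ccccn1)[C:7](C)=[O:9]`. The step drawn here, read from left to right, is a 1,5-shift of a silyl group between the two oxygens of a silyl enol ether of a 1,3-dicarbonyl compound. O5-Si1 is the bond to make and O9-Si1 is the bond to break: one bond forms and one bond breaks. Si1 has four bonds on each side of the arrow, three to hydrogen and one to oxygen, and its three hydrogens take no part in the change. Both structures are neutral, with no formal charge on any atom.

In the reactant, Si1 is bonded to O9, and O9 is bonded to C7. C7 also bears a methyl group and is double-bonded to C3. C3 bears a pyridine ring, a six-membered ring with one nitrogen, attached through the ring carbon next to that nitrogen. Its remaining bond runs to C2. C2 is a ketone carbon: it bears an ethyl group and is double-bonded to O5, and O5 bears nothing else. The reacting atoms therefore form a chain, O9, C7, C3, C2, O5, with Si1 on the O9 end. The ring nitrogen is not among the labelled atoms, and none of its bonds changes.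

Four further bonds change their order in the same step. C2-C3 rises to a double bond and C7-O9 rises to a double bond, while O5-C2 drops to a single bond and C3-C7 drops to a single bond.

The product is a silyl enol ether with silicon on the oxygen at the ethyl end: C2 now bears the ethyl group and O5, C3 bears the pyridine ring and C7, and C7 is a ketone carbon bearing the methyl group.

In this class one molecule passes through the saddle point; level, geometries and harmonic frequencies: B3LYP-D3(BJ)/def2-SVP; an ideal gas, 298.15 K, 1 atm; barriers count from the reactant at its lowest located minimum. The Gibbs free energy of activation is the electronic barrier plus the changes in zero-point energy and thermal enthalpy, plus the entropy term, which is minus the temperature times the change in entropy. In electronic energy 4.7 kcal/mol, in free energy 5.4 kcal/mol: this reaction's correction comes to +0.7 kcal/mol. By itself the entropy term is +1.1 kcal/mol: on one molecule's way to the saddle point, translation and nearly all rotation stay as they were. Four in five of 106 counted reactions of the class show a correction from +0.4 kcal/mol to +2.2 kcal/mol, median +1.2 kcal/mol; here it lies inside that range. What to try on a further reaction of the class: add 1.2 kcal/mol, allow a margin of 1.0 kcal/mol; at least four cases in five stayed inside that. For this reaction the sum is 5.9 kcal/mol, the computed barrier 5.4 kcal/mol: a gap of 0.5 kcal/mol, inside the margin.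

How often such an estimate holds was counted on some computed cases of the class; for further cases it may hold less often.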